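`C[C:2](=[C:1](N)[C:6]1(N)C[CH2:4]1)[CH3:9]`

C4-H9 has to form, and C9-H9 and C6-C4 have to break, in the reaction `C[C:2](=[C:1](N)[C:6]1(N)C[CH2:4]1)[CH3:9]>>C[C:2](/[C:1](N)=[C:6](/N)C[CH3:4])=[CH2:9]`. In this step, as in every member of its class, a carbon-hydrogen bond forms, a carbon-carbon bond breaks, a carbon-hydrogen bond breaks, two carbon-carbon single bonds become double bonds and a carbon-carbon double bond becomes a single bond; the members are steps that start from one molecule, all from two public data sets and recomputed here. For the class it counts which bonds change and which of them share an atom, nothing else in the molecule; no member has more than 9 non-hydrogen atoms. The reactant is an alkene with a cyclopropane ring attached at one end. C2 carries two methyl groups, one of them the C9 methyl that holds H9, and is double-bonded to C1. C1 bears an amino group and is joined to C6, a ring carbon with another amino group. The three-membered ring consists of C6, the methylene carbon C4 and one unlabelled methylene carbon. H9 passes from C9 to C4: C9-H9 breaks and C4-H9 forms. C6-C4 breaks as well, and the cyclopropane ring opens. C9-C2 rises to a double bond, C1-C2 drops to a single bond and C6-C1 rises to a double bond. At the saddle point the reacting atoms form a ring of six atoms: H9, C9, C2, C1, C6 and C4. The product is an open-chain conjugated diene: C9 is now a terminal methylene on C2, C1 and C6 each carry an amino group on the new double bond, and C4 is the methyl end of an ethyl group on C6. Gas phase, electronic energies, barriers from the minimum at the reactant end of the path; the geometries come from B3LYP-D3(BJ)/def2-SVP. Between M06-2X/def2-TZVP and ωB97M-V/def2-TZVP this step's barrier moves by -1.0 kcal/mol: from 47.8 kcal/mol to 46.8 kcal/mol. Of its class 31 steps are computed alike: for them that move has a median of +1.0 kcal/mol, and eight of ten lie between +0.4 kcal/mol and +1.8 kcal/mol: this step lies under the lower end of that span. In eight of ten or more of these steps the class's median, added to the barrier at M06-2X/def2-TZVP, gave the barrier at ωB97M-V/def2-TZVP to within 0.8 kcal/mol: on a next step of the class computed alike allow for that much. Taken as it is, this step's barrier at M06-2X/def2-TZVP misses the one at ωB97M-V/def2-TZVP by 1.0 kcal/mol; the sum with the median, 48.8 kcal/mol, is 2.0 kcal/mol off, outside the allowance; here the barrier at M06-2X/def2-TZVP taken as it is lies nearer than the sum. The 31 steps counted include this step.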